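The bonds to be made and broken in `C[C:6](=O)[O:4]/[CH:3]=[CH:1]\[C:9](C1CC1)=[O:2]>>C[C:6](=O)[O:2]/[C:9](C1CC1)=[CH:1]\[CH:3]=[O:4]` are two: O2-C6 forms and O4-C6 breaks. C6 is the carbonyl carbon of an acetyl group, and it keeps its methyl group and its doubly bonded oxygen on both sides of the arrow. What moves is therefore a whole acetyl group, from one oxygen to another. In the reactant, O4 is the ester oxygen that joins C6 to the vinyl carbon C3, and O2 is the ketone oxygen, doubly bonded to C9. C9 also carries the cyclopropyl group, a three-membered ring that stands unchanged in the product. The two oxygens are the ends of a chain of five atoms: O4, C3, C1, C9, O2. As drawn, O4 and C9 stand cis across the double bond between C3 and C1. For the acetyl group to change oxygens, this chain has to be rewritten from end to end. O2-C9 drops to a single bond, and C9-C1 rises to a double bond. C1-C3 drops to a single bond, and C3-O4 rises to a double bond. C1 and C3 each keep their hydrogen, so reactant and product are isomers. The product is the same kind of structure with its ends exchanged: an ester oxygen, now O2, stands on the vinyl carbon C9, and an aldehyde at C3 takes the place of the ketone at C9. The cyclopropyl group now sits on the carbon that bears the ester oxygen. The question that remains is how high the saddle point of this acetyl transfer stands.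

Each number in a solvent rests on single points at the gas-phase geometries, in electronic energy at B3LYP-D3(BJ)/def2-SVP, and is set against the gas phase; the barrier is counted from the minimum at the reactant end of the path; up to 0.5 kcal/mol counts as about the same. For this acetyl transfer the calculation finds a barrier of 12.2 kcal/mol in the gas phase. In the conductor-like model acetonitrile raises the barrier by 0.4 kcal/mol and toluene raises it by 0.2 kcal/mol: both count as about the same as in the gas phase. In SMD acetonitrile leaves the barrier unchanged to the tenth of a kcal/mol and toluene lowers it by 0.2 kcal/mol: both count as about the same as in the gas phase. For each solvent the two continuum models, the conductor-like one and SMD, give barriers within 0.5 kcal/mol of each other. The charges are IAO charges. The labelled atoms are the acetyl carbon C6, the two oxygens O2 and O4, and the chain carbons C1, C3 and C9; at them O2-C6 forms, O4-C6 breaks, C9-C1 and C3-O4 rise to double bonds, and O2-C9 and C1-C3 drop to single bonds. Signs aside, the labelled atoms bear 0.15 e more charge at the transition state than at the reactant end of the path. In every 100 steps computed alike whose labelled atoms bear over 0.10 e more charge, signs aside, at the transition state, acetonitrile in the conductor-like model lowers the barrier in 64, raises it in 16 and leaves it about the same in 20: this step belongs to the 20 with about the same barrier; in SMD acetonitrile leaves this step's barrier about the same.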